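Which bonds change in this step, `Cc1cccc(Nc2ncc3c(n2)C(C)(C)CC[C:1]3=[O:4])c1.[IrH+:7]1<-2<-3<-4<-5(<-[NH2:5]CC[N:6]1S(C)(=O)=O)<-[cH-]1[cH]5[cH]2[cH]4[cH]13>>Cc1cccc(Nc2ncc3c(n2)C(C)(C)CC[C@@H:1]3[OH:4])c1.[Ir+:7]<-1<-2<-3<-45([N:6](S(=O)(=O)C)CC[NH:5]5)<-[cH]5[cH-]1[cH]2[cH]3[cH]45`? By the drawing, C1-H7 and O4-H5 form, and Ir7-H7 and N5-H5 break. The step is the reduction of a carbonyl group by an iridium hydride and the amine bound beside it. At the start Ir7 holds cyclopentadienyl and a mesylated ethylenediamine. Look at the metal first: Ir7 also carries the hydrogen H7, and N5 of the chelate carries H5. The whole is neutral, as the charges drawn on the metal and on its ring cancel. At the start and at the end the two molecules make up a single complex. In the arrangement computed, the aromatic ring on C1 faces the ring ligand of Ir7. Structures and energies come from OrbMol v2 (a neural network potential). Now the other partner: the ketone carbon C1 lies in a ring fused to a pyrimidine, and that pyrimidine carries an aryl amino group.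

The forecaster saw the drawing, the kind of step, the method and a note on the starting form, but no number. The forecaster read the hydride H7 as polarised towards C1 and the acidic N5-H5 as hydrogen-bonded to O4, with the ketone held in a ring of bonds that shifted together. It pictured a concerted but uneven event, in which H7 went first and O4 drew H5 away near or just after the saddle point. The mesyl group seemed to weaken hydride donation a little while making N5-H5 more acidic, and the electron-poor pyrimidine seemed to activate the ketone. The forecaster reasoned that contacts already present in the bound start pointed to a modest barrier, tempered by the firm hold of iridium on hydride. For the end, the forecaster set the lost iridium-hydride bond and the unsaturated amido metal against the new carbon-hydrogen and oxygen-hydrogen bonds and a hydrogen bond from the alcohol to N5, and it judged the step slightly downhill. At the transition state it pictured the metal-hydride bond only modestly stretched and the incoming carbon-hydrogen contact still long.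

Now the calculation. OrbMol v2 aims to copy ωB97M-V/def2-TZVPD, and a small network trained at that level on similar steps corrected the electronic energies. The electronic energies include no zero-point energy, and a hydrogen moves in this step. The zero is the starting form, in gas-phase electronic energy. This step carries a barrier that comes to 25.5 kcal/mol. The start is one located arrangement of the partners, in one conformer, which need not be the lowest. The end lies 12.7 kcal/mol above the start, and the profile also holds an activation barrier of 12.8 kcal/mol for the way back. The forecast of 9.0 kcal/mol for the barrier was 16.5 kcal/mol too low. The guess for the end minus the start, -2.0 kcal/mol, turned out 14.7 kcal/mol too low.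

Turn to the hydrogens in transit. In the reactant form Ir7-H7 is 1.57 Å, at the saddle point 1.79 Å, and in the reactant form N5-H5 is 1.02 Å, at the saddle point 1.26 Å. The hydride still bridges metal and carbon at the transition state, nearer to carbon, while the proton is on the move. At the saddle point the angle Ir7-H7-C1 comes to 151°. C1-H7 runs from 1.25 Å at the transition state to 1.09 Å in the product form, and in the product form O4-H5 stands at 0.97 Å. No length is given for O4-H5 in the transition state, where the method is less sure. The guess for C1-H7 at the saddle point, 1.52 Å, ended up 0.27 Å too long. The guess for Ir7-H7 at the saddle, 1.73 Å, came out 0.06 Å too short. Around these hydrogens, the frame moves too. O4-C1 passes from 1.22 Å through 1.33 Å at the saddle point to 1.42 Å. Ir7-N5 passes from 2.14 Å through 2.08 Å in the transition structure to 1.92 Å. At the saddle point Ir7-N6 is 2.08 Å; it is 2.12 Å in the reactant form and 2.04 Å in the product form. The earlier and later steps of the cycle were not calculated.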